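`COC(=O)[N:2]=[N+:4]=[N-:8].NC(=O)[CH:3]=[CH2:5]`

In this case each reacting atom can be placed by the group it carries. In the azide, N2 bears a methoxycarbonyl group and heads a chain of three nitrogens, N2, N4 and N8, in which N4 is drawn with a formal positive charge and the terminal N8 with a formal negative charge. In the alkene, the double bond C3-C5 has a primary amide group on C3, while C5 is an unsubstituted methylene end. The reaction as drawn is `COC(=O)[N:2]=[N+:4]=[N-:8].NC(=O)[CH:3]=[CH2:5]>>COC(=O)[N:2]1[N:4]=[N:8][CH2:5][C@@H:3]1C(N)=O`. As drawn, from left to right, this step is a 1,3-dipolar cycloaddition of an azide to an alkene.

Two bonds form, N2-C3 and N8-C5: the nitrogen that bears the methoxycarbonyl group is joined to the carbon that bears the amide, and the terminal N8 to the methylene end. The product as drawn holds a five-membered ring with no formal charges. Its ring atoms, in sequence, are N2, N4, N8, C5 and C3, and the methoxycarbonyl and amide groups sit on the neighbours N2 and C3. N2-N4 drops to a single bond, as does C3-C5. C3 becomes a stereocentre, drawn with one configuration.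

The drawings carry no energies and no distances; those come from the calculation. Throughout, unless something else is named, an energy here is an electronic energy at B3LYP-D3(BJ)/def2-SVP in the gas phase, and a barrier is counted from the complex of the two partners. Likewise, by bond order is meant the Wiberg bond order in the IAO basis, by charge the IAO charge. The distances to read are N2-C3 and N8-C5, and at 3% of the stretch of the path in which the bonds change the electronic energy at B3LYP-D3(BJ)/def2-SVP in the gas phase is 9.6 kcal/mol above the complex of the two partners, with N2-C3 at 2.51 Å (bond order 0.05), N8-C5 at 2.68 Å (0.06).

Where does the transition state lie? The transition state comes at 44% of the stretch of the path in which the bonds change. How high does it stand? The calculation finds a barrier above the complex of the two partners, in electronic energy at B3LYP-D3(BJ)/def2-SVP in the gas phase that comes to 17.1 kcal/mol. Beside it stands a barrier above the complex of the two partners, in electronic energy at ωB97M-V/def2-TZVP//B3LYP-D3(BJ)/def2-SVP in the gas phase that comes to 22.4 kcal/mol. How far have the two forming bonds come at the transition state? The two forming bonds have made 33% of their change in bond order at the transition state, on average: by that measure (under 40% early, over 60% late) it is early; where it lies on the way, in per cent of the stretch, is another measure. In the optimised transition state the reacting atoms form a ring of five atoms, and the non-reacting carbonyl group on C3 has its oxygen on the same side of its bond to C3 as the double bond C3-C5, the arrangement called s-cis. The path has a single stage.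

The atoms to read again are N2, C3, N8 and C5, and at 73% of the stretch of the path in which the bonds change the electronic energy at B3LYP-D3(BJ)/def2-SVP in the gas phase is 6.6 kcal/mol above the complex of the two partners, with N2-C3 at 1.93 Å (bond order 0.62), N8-C5 at 1.71 Å (0.79). The path goes on beyond the point at 73% of that stretch: the energy there is still 31.6 kcal/mol above the minimum at the product end of the path. The computed profile closes with a -25.0 kcal/mol reaction energy between the minima at the two ends of the path, in electronic energy at B3LYP-D3(BJ)/def2-SVP in the gas phase.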